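Which groups sit at the reacting atoms? As drawn in `C=[CH:5][C:8](N)(O)[C:1](C)=O>>C=[C:5]=[C:8](N)O.C[CH:1]=O`, C8 carries an amino group and a hydroxyl group, C1 is a carbonyl carbon with a methyl group, and C5 is the inner carbon of a vinyl group and bears H5. This step is classed by the bonds that change in it: a carbon-hydrogen bond forms, a carbon-carbon bond breaks, a carbon-hydrogen bond breaks and a carbon-carbon single bond becomes a double bond; the other members are steps that start from one molecule, taken from two public data sets and computed anew, that share this pattern. The class takes in which changing bonds share an atom and leaves out all else in a structure; in size the members go up to 10 non-hydrogen atoms. What are you looking at, then? The reactant `C=[CH:5][C:8](N)(O)[C:1](C)=O` is one open-chain ketone, and C8 is its carbon without hydrogen: its four neighbours are C1, C5, the nitrogen and the oxygen. Which bonds change, by label? C8-C1 breaks, and the one molecule comes apart into two. C5-H5 breaks too, and H5 lands on C1, where C1-H5 forms. C8-C5 rises to a double bond. At the saddle point the reacting atoms form a ring of four atoms. And what comes out? You get `C[CH:1]=O`, acetaldehyde, in which C1 now bears the former H5, and `C=[C:5]=[C:8](N)O`, an allene, in which C5 now stands between two double bonds. On geometries from B3LYP-D3(BJ)/def2-SVP throughout: electronic energies in the gas phase, with barriers from the minimum at the reactant end of the path. This step's barrier reads 91.6 kcal/mol at M06-2X/def2-TZVP and 92.4 kcal/mol at ωB97M-V/def2-TZVP, a move by +0.8 kcal/mol. Eight of ten of the 309 steps of its class computed alike show a move between -1.6 kcal/mol and +1.3 kcal/mol, with a median of +0.2 kcal/mol: this step lies inside that span. The class's median move is small, +0.2 kcal/mol, so it is the allowance that counts; for a next step of this class computed alike, add the class's median to its barrier at M06-2X/def2-TZVP and allow 1.8 kcal/mol either way for the barrier at ωB97M-V/def2-TZVP: in the class itself that held for eight of ten or more of the steps. For this step the sum of 91.6 kcal/mol and the median is 91.8 kcal/mol; the barrier at ωB97M-V/def2-TZVP is 92.4 kcal/mol, 0.6 kcal/mol away, within the allowance; without the median the distance is 0.8 kcal/mol. This step is one of the 309 steps counted.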